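At first sight of the structures a forecaster would look to the two ends of one chain. The step as drawn is `CC(=O)[C:1]([C:5](C)=[CH2:8])=[N+:4]=[N-:9]>>CC(=O)[C:1]1=[C:5](C)[CH2:8][N:9]=[N:4]1`. On the left, N9 is the terminal nitrogen of the diazo group and C8 the terminal methylene carbon of the alkene. N4 stands between N9 and C1 in both structures. C1, the diazo carbon, bears the acetyl group, and C5 bears a methyl group; both groups stay in place across the arrow. On the right stands a five-membered ring. One bond forms, C8-N9; C5-C1 rises to a double bond, and C8-C5 and C1-N4 drop to single bonds. The step drawn here, read from left to right, is a 1,5-electrocyclisation of a vinyldiazo compound to a 3H-pyrazole.

The forecaster reasoned, probably mistakenly, that N9 carried nucleophilic character and that C8 was the electrophilic partner; in a vinyldiazo compound the terminal nitrogen is normally electrophilic and the terminal alkene carbon nucleophilic. The polarisation that the forecaster assumed should, in its view, favour the closure electronically. The forecaster expected the cyclic array of electrons to lower the barrier as well. The acetyl group on C1 should stabilise the diazo carbon and slightly raise the cost of closing. The two ends would also have to approach each other against some loss of conjugation. From these terms the forecaster inferred a definite figure for the barrier. The forecaster expected an early transition state with the forming C8-N9 distance still long. It reasoned that the exothermic closure and its smooth electron reorganisation would keep the two ends well beyond a normal carbon-nitrogen single bond at that point.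

What follows is electronic energy at ωB97X-D/def2-TZVP on geometries from B3LYP-D3(BJ)/def2-SVP in the gas phase wherever nothing else is named, with each barrier counted from the minimum at the reactant end of the path. For this closure the calculation gives a barrier of 26.8 kcal/mol in electronic energy above the minimum at the reactant end of the path at ωB97X-D/def2-TZVP//B3LYP-D3(BJ)/def2-SVP in the gas phase. The blind forecast of 17.0 kcal/mol for the barrier in electronic energy above the minimum at the reactant end of the path at ωB97X-D/def2-TZVP//B3LYP-D3(BJ)/def2-SVP in the gas phase was 9.8 kcal/mol too low. The closure as a whole comes with a reaction energy of -11.0 kcal/mol in electronic energy between the minima at the two ends of the path at ωB97X-D/def2-TZVP//B3LYP-D3(BJ)/def2-SVP in the gas phase. The path has a single stage. The next question is the geometry at the saddle point. The optimised structure has C8-N9 measuring 2.16 Å at the transition state. The forecast of 2.20 Å for C8-N9 was 0.04 Å too long, which counts as a hit. The new bond in the product shows C8-N9 measuring 1.47 Å at the product end of the path.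

Charges and bond orders come next. By bond order is meant the Wiberg bond order in the IAO basis, by charge the IAO charge, at B3LYP-D3(BJ)/def2-SVP. For the terminal carbon the calculation sets a charge of -0.33 e on C8 at the reactant end of the path beside a charge of -0.33 e on C8 at the transition state. The terminal nitrogen shows a charge of -0.08 e on N9 at the reactant end of the path beside a charge of -0.07 e on N9 at the transition state. Across the closing ring the optimised structure carries a bond order of 0.45 for C8-N9, with a bond order of 1.31 for C5-C1 and a bond order of 1.44 for C8-C5. In the diazo unit stands a bond order of 2.12 for N4-N9. The last question is how far the new bond has come. C8-N9 has made 41% of its change in bond order. The blind forecast that the transition state would be early does not hold: the transition state is central.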